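`C[c:3]1[cH:6][n:2][o:5][cH:1]1`

The bonds that change lie in a ring of five atoms, C3, C6, N2, O5 and C1, which is the ring of the reactant itself. In `C[c:3]1[cH:6][n:2][o:5][cH:1]1>>C[C:3]#[CH:1].[N+:2]([O-:5])#[CH:6]` two ring bonds are cut: C3-C6 breaks and C1-O5 breaks. The ring comes apart into the alkyne `C#CC` and the fragment `C#[N+][O-]`.

The second member, `N[c:3]1[cH:6][n:2][o:5][cH:1]1`, carries an amino group where `C[c:3]1[cH:6][n:2][o:5][cH:1]1` carries a methyl group. The varied group stands on C3, an atom of the breaking C3-C6 bond, and it ends up on the alkyne. C1, the carbon of the other breaking bond, is the ring neighbour of C3. What does the exchange do to the height of the barrier? How far has each of the two bonds come at the saddle point, and where does the step end?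

For the energies, energies are given in electronic energy at ωB97M-V/def2-TZVP//B3LYP-D3(BJ)/def2-SVP in the gas phase, unless something else is named, and a barrier is counted from the minimum at the reactant end of the path. At this level of theory, the barrier of the amino member and that of the methyl member lie 0.7 kcal/mol apart, which counts as about the same.

The transition states are taken up through bond orders; bond orders are Wiberg bond orders in the IAO basis, at B3LYP-D3(BJ)/def2-SVP. C3-C6 is the bond that touches the varied position directly. The calculation gives that C3-C6 has covered 77% of the way to its product bond order at the transition state of the methyl member, and that C3-C6 has covered 78% of the way to its product bond order at the transition state of the amino member. Next comes the bond one atom removed from the group. Here C1-O5 has covered 83% of the way to its product bond order at the transition state of the methyl member, while C1-O5 has covered 82% of the way to its product bond order at the transition state of the amino member. Within the second structure, at the transition state of the amino member, C1-O5 and C3-C6 are about equally far along.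

Set side by side at this level, the two members are about the same in the mean share of their change in bond order that the two breaking bonds have made, the share of its change in bond order that C3-C6 has made, the share of its change in bond order that C1-O5 has made and the synchronicity, all at the transition state. As to the place of the saddle point on the path, the transition state is late in both members.

There remains the question of where the step ends. The calculation finds that the reaction energy in electronic energy between the minima at the two ends of the path at ωB97M-V/def2-TZVP//B3LYP-D3(BJ)/def2-SVP in the gas phase for the amino member, 77.8 kcal/mol, is lower than that for the methyl member, 79.5 kcal/mol.

The geometries were optimised with another functional, and its own barriers can be set next to those above: the calculation gives a 93.4 kcal/mol barrier in electronic energy above the minimum at the reactant end of the path at B3LYP-D3(BJ)/def2-SVP in the gas phase for the methyl member and a 94.0 kcal/mol barrier in electronic energy above the minimum at the reactant end of the path at B3LYP-D3(BJ)/def2-SVP in the gas phase for the amino member.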